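Both reactions join a five-membered ring diene to the carbon-oxygen double bond of the aldehyde `CC=O`. In the methyl member the diene is `C[C:1]1=[CH:4]C[CH:3]=[CH:6]1`, in the cyano member it is `N#C[C:1]1=[CH:4]C[CH:3]=[CH:6]1`, and the labelled course of the methyl case is `C[C:1]1=[CH:4]C[CH:3]=[CH:6]1.C[CH:2]=[O:9]>>C[C:1]1=[CH:6][C@@H:3]2C[C@H:4]1[C@H:2](C)[O:9]2`. Two bonds form: C4-C2 forms between a diene end and the carbonyl carbon, and C3-O9 forms between the other diene end and the oxygen. The varied group stands on C1, an inner carbon of the diene. C1 receives none of the new bonds, but it is joined directly to C4, the atom that bonds to C2. In both members the reacting atoms form a ring of six atoms at the transition state, which is endo.

From the structures, the forecaster reasoned that the aldehyde would act as the electron-poor partner and that the reaction should run best with an electron-rich diene. The methyl group was expected to push electron density into the diene and to strengthen the interaction of C4 with C2. The cyano group was expected to pull density away from C4, and its conjugation with the diene should be partly given up on the way to the transition state. The forecaster concluded that the methyl member would have the lower barrier, and it guessed a size for the gap.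

For the energies, the level is ωB97M-V/def2-TZVP//B3LYP-D3(BJ)/def2-SVP in the gas phase and the energies are given in electronic energy, unless something else is named; a barrier is counted from the separated molecules. On the order of the two barriers: the blind forecast that the methyl member would have the lower barrier holds: the barrier in electronic energy above the separated molecules at ωB97M-V/def2-TZVP//B3LYP-D3(BJ)/def2-SVP in the gas phase for the cyano member, 22.3 kcal/mol, is higher than that for the methyl member, 20.4 kcal/mol. The blind forecast of 4.0 kcal/mol for the gap by which the methyl member would lie below the other, both barriers taken in electronic energy above the separated molecules at ωB97M-V/def2-TZVP//B3LYP-D3(BJ)/def2-SVP in the gas phase, came out 2.1 kcal/mol too large. Stated directly from one member to the other, the barrier in electronic energy above the separated molecules at ωB97M-V/def2-TZVP//B3LYP-D3(BJ)/def2-SVP in the gas phase of the cyano member lies 1.9 kcal/mol above that of the methyl member.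

The transition states come next, and here by bond order is meant the Wiberg bond order in the IAO basis, at B3LYP-D3(BJ)/def2-SVP. The bond nearest the varied group is C4-C2, and at the transition state of the methyl member, C4-C2 is further along than C3-O9. Set side by side, the two members are about the same in the mean share of their change in bond order that the two forming bonds have made, the share of its change in bond order that C4-C2 has made, the share of its change in bond order that C3-O9 has made and the synchronicity, all at the transition state. As for the place along the path, the transition state is central in both members. At the end of the step, the reaction energy in electronic energy between the separate, relaxed molecules of the two sides at ωB97M-V/def2-TZVP//B3LYP-D3(BJ)/def2-SVP in the gas phase for the methyl member, -11.9 kcal/mol, and that for the cyano member, -11.5 kcal/mol, are about the same. With the energies taken from the method of the geometries itself, the barrier in electronic energy above the separated molecules at B3LYP-D3(BJ)/def2-SVP in the gas phase for the cyano member, 18.2 kcal/mol, is higher than that for the methyl member, 16.9 kcal/mol.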